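We begin at the reactant end of the path, with the four-membered ring closed as drawn on the board: `C[C@@H:8]1[O:1][CH:9]=[C:3]1C1CC1>>C/[CH:8]=[C:3](\C1CC1)[CH:9]=[O:1]`. Let us walk around that ring on the left. O1 is bonded to C8 and to C9, C9 is doubly bonded to C3, and C3 is bonded back to C8. So the ring holds one oxygen and three carbons. C8 carries a methyl group and a hydrogen and is drawn as a stereocentre. C9 carries a hydrogen, and C3 carries the cyclopropyl group. The step drawn here, read from left to right, is a four-electron ring opening of a 2H-oxete.

Now we read across the arrow. O1-C8 breaks, and it is the only bond that the drawing takes apart. O1-C9 rises to a double bond. C3-C8 rises to a double bond. C9-C3 drops to a single bond. On the right we have an open chain: C3 still holds the cyclopropyl group, C8 still holds its methyl group, and C9 ends the chain with its double bond to O1. The three-membered ring is drawn the same on both sides.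

We need a common footing for the numbers, so let us write it on the board. The level is B3LYP-D3(BJ)/def2-SVP in the gas phase and the energies are given in electronic energy, unless something else is named; a barrier is counted from the minimum at the reactant end of the path. Also, the bond orders are of Wiberg's kind, in the IAO basis.

The atoms to look at are O1 and C8. At 22% of the stretch of the path in which the bonds change the electronic energy at B3LYP-D3(BJ)/def2-SVP in the gas phase is 18.2 kcal/mol above the minimum at the reactant end of the path, with O1-C8 at 1.77 Å (bond order 0.76).

Where does the transition state lie? The transition state lies at 48% of the stretch of the path in which the bonds change. Judged by how far the bond changes have come, the transition state is central.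

How high is that saddle point? The calculation gives a barrier in electronic energy above the minimum at the reactant end of the path at B3LYP-D3(BJ)/def2-SVP in the gas phase that comes to 24.0 kcal/mol. Beside it we place a barrier in electronic energy above the minimum at the reactant end of the path at ωB97M-V/def2-TZVP//B3LYP-D3(BJ)/def2-SVP in the gas phase that comes to 26.9 kcal/mol.

How many stages does the path have? The path runs in one stage.

And where on the stretch does the breaking bond reach the midpoint of its change? O1-C8 reaches half of its change at 51% of the stretch of the path in which the bonds change.

We turn to the far side of the saddle point and go back to O1 and C8. At 98% of the stretch of the path in which the bonds change the electronic energy at B3LYP-D3(BJ)/def2-SVP in the gas phase is 7.1 kcal/mol above the minimum at the reactant end of the path, with O1-C8 at 2.34 Å (bond order 0.13). At 98% of that stretch the path is not yet at its end: the energy there lies 32.8 kcal/mol above the minimum at the product end of the path. The step comes out with a reaction energy of -25.7 kcal/mol in electronic energy between the minima at the two ends of the path at B3LYP-D3(BJ)/def2-SVP in the gas phase.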